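What the forecaster had in hand was limited: the structures, the bonds that change, the level and the medium. It had no computed energy, length, bond order or charge, and this discussion keeps that division in view. The step as drawn is `C1CC([NH2+:3][BH3-:7])C1.C1C[C:6](=[O:1])C1>>C1CC([NH:3][BH2:7])C1.C1C[CH:6]([OH:1])C1`. The step drawn here, read from left to right, is a transfer of two hydrogens from an amine borane to a carbonyl group. Partner A is `[BH3-:7][NH2+:3]C1CCC1`, which bears N3, H7, B7 and H3, and partner B is `[O:1]=[C:6]1CCC1`, which bears O1 and C6.

Several features can be read directly from the drawing. Each partner holds a four-membered carbon ring. In partner A, the ring is attached at N3, which is bonded to B7 and bears H3, while B7 bears H7. N3 is drawn with a positive formal charge and B7 with a negative one; in the boron-containing product both are drawn neutral. In partner B, C6 is a ring carbon with a double bond to O1. Two bonds form, H3-O1 and H7-C6, and two break, H3-N3 and B7-H7. C6-O1 drops to a single bond.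

From these structures, one would expect H7 to go over to C6 as a hydride. The forecaster reasoned that H3 would move to O1 as a proton in the same event. It argued that the ring around C6 would make the ketone a more willing acceptor than an ordinary ketone. The forecaster thought the alkyl group on nitrogen would make the boron hydrogens slightly more hydridic. It concluded that the barrier above the complex should lie a little below that of an ordinary ketone. For the geometry, the forecaster expected B7-H7 to be stretched but unbroken. It pictured H7 roughly midway between B7 and C6. The forecaster judged that breaking and forming at H7 would be comparably advanced, and it concluded that the transition state would be central.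

The optimised saddle point has a single imaginary frequency of 602i cm-1, and the path has a single stage. The inquiry begins at boron, where the computed path starts from B7-H7 at 1.23 Å at the reactant end of the path. The optimised saddle point has B7-H7 at 1.38 Å at the transition state. The forecast of 1.38 Å for B7-H7 turned out exactly right, which counts as a hit. The new bond at carbon ends with H7-C6 at 1.11 Å at the product end of the path. Its partly made form in the saddle point appears as H7-C6 at 1.34 Å at the transition state. The forecast of 1.45 Å for H7-C6 turned out 0.11 Å too long.

The second hydrogen can be followed in the same way. Its bond to nitrogen begins with H3-N3 at 1.03 Å at the reactant end of the path. The saddle point holds H3-N3 at 1.15 Å at the transition state and H3-O1 at 1.36 Å, and the path closes with H3-O1 at 0.97 Å at the product end of the path.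

Lengths alone leave the electronic changes open, and the discussion therefore turns to bond orders and charges. The charges are IAO charges and the bond orders are of Wiberg's kind, in the IAO basis, at B3LYP-D3(BJ)/def2-SVP. Around H7, the saddle point has a bond order of 0.49 for B7-H7 at the transition state and a bond order of 0.45 for H7-C6. Around H3, it has a bond order of 0.59 for H3-N3 and a bond order of 0.30 for H3-O1. Beside these four stand a bond order of 1.36 for C6-O1 and a bond order of 0.92 for B7-N3.

How much charge passes between the partners? In the calculation, partner A has given up 0.28 e of charge at the transition state, and partner B has taken up 0.28 e of charge at the transition state. At boron, the comparison sets B7 with a charge of -0.36 e at the reactant end of the path against B7 with a charge of -0.16 e at the transition state. At the carbonyl carbon, it sets C6 with a charge of 0.42 e at the reactant end of the path against C6 with a charge of 0.30 e at the transition state. At the carbonyl oxygen, it sets O1 with a charge of -0.41 e at the reactant end of the path against O1 with a charge of -0.55 e at the transition state. For the separate partners, the gap from the HOMO of partner B to the LUMO of partner A at B3LYP-D3(BJ)/def2-SVP, 7.4 eV, is larger than the gap from the HOMO of partner A to the LUMO of partner B at B3LYP-D3(BJ)/def2-SVP, 6.5 eV.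

What, then, is the character of the transition state? B7-H7 has covered 50% of the way to its product bond order at the transition state, and H7-C6 has covered 48% of the way to its product bond order. On the second hydrogen, H3-N3 has covered 31% of the way to its product bond order, and H3-O1 has covered 32% of the way to its product bond order. At the transition state, B7-H7 is further along than H3-N3. On average the four forming and breaking bonds stand at 40% of their change in bond order at the transition state, with a synchronicity of 0.85 at the transition state. The blind forecast that the transition state would be central holds: the saddle point is central.

The energies remain. Unless the sentence names something else, read every energy as free energy (low modes after Grimme, 1 M) at B3LYP-D3(BJ)/def2-TZVP on geometries from B3LYP-D3(BJ)/def2-SVP in the gas phase and every barrier as measured from the complex of the two partners. Reshaping the two molecules for the saddle point is the first item, and the electronic distortion energy of partner B at B3LYP-D3(BJ)/def2-SVP in the gas phase, 17.8 kcal/mol, is smaller than that of partner A, 21.3 kcal/mol. Against that stands an electronic interaction energy of -38.4 kcal/mol between the two distorted partners at the transition state at B3LYP-D3(BJ)/def2-SVP in the gas phase. Across the whole step, the calculation arrives at a reaction energy of -7.0 kcal/mol at B3LYP-D3(BJ)/def2-TZVP//B3LYP-D3(BJ)/def2-SVP in the gas phase, in free energy (low modes after Grimme, 1 M), between the minima at the two ends of the path.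

How high is the climb itself? One set of structures, the saddle point and the minima on both sides as optimised at B3LYP-D3(BJ)/def2-SVP, gives a barrier in free energy (low modes after Grimme, 1 M) above the complex of the two partners in the gas phase of 14.4 kcal/mol at B3LYP-D3(BJ)/def2-SVP, 17.6 kcal/mol at M06-2X/6-31G(d), 16.1 kcal/mol at M06-2X/def2-TZVP, 16.0 kcal/mol at ωB97X-D/def2-SVP and 15.9 kcal/mol at B3LYP-D3(BJ)/def2-TZVP. The blind forecast of 19.0 kcal/mol for the barrier in free energy (low modes after Grimme, 1 M) above the complex of the two partners at B3LYP-D3(BJ)/def2-TZVP//B3LYP-D3(BJ)/def2-SVP in the gas phase turned out 3.1 kcal/mol too high.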